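`C[C:5]1([C:8](N)=[O:9])OC=[CH:1]1`

Take nothing on trust and start with the drawing: what sits on the atoms that react? C5 is a ring carbon. It carries a methyl group and the amide carbon C8, and it is bonded to the ring oxygen and to C1. C1 bears one hydrogen and is double-bonded to the next ring carbon, which carries the ring oxygen. O9 is the carbonyl oxygen of the amide on C8. The reaction as drawn is `C[C:5]1([C:8](N)=[O:9])OC=[CH:1]1>>C[C:5]1=[C:8](N)[O:9][CH:1]=CO1`. A ring of four atoms goes in and a ring of six atoms with two oxygens comes out. C5-C1 breaks and C1-O9 forms. C8-C5 rises to a double bond, and C8-O9 drops to a single bond.

From these structures the forecaster reasoned that C5-C1 would cost less to cleave than an ordinary carbon-carbon bond. It expected the ring oxygen and the amide group to stabilize C5. O9 was expected to bond to C1 only once C1 had largely detached. The forecaster concluded that C5-C1 would change before C1-O9. It pictured a stretched region of the path with the old bond essentially gone and the new bond still long. The path should then run in two stages. The forecaster judged the transition state to be central. The barrier should stay below that of a plain cleavage of a carbon-carbon single bond.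

A sceptic asks first what the figures mean: the level is B3LYP-D3(BJ)/def2-SVP in the gas phase and the energies are given in electronic energy, unless something else is named; a barrier is counted from the minimum at the reactant end of the path. The bond orders are of Wiberg's kind, in the IAO basis.

Where do C1, O9 and C5 stand at the first point worth checking? At 2% of the stretch of the path in which the bonds change the electronic energy at B3LYP-D3(BJ)/def2-SVP in the gas phase is 43.9 kcal/mol above the minimum at the reactant end of the path, with C1-O9 at 2.40 Å (bond order 0.02), C5-C1 at 1.82 Å (0.88).

Where on this stretch is the saddle point? The transition state lies at 53% of the stretch of the path in which the bonds change. The blind forecast that the transition state would be central holds: judged by how far the bond changes have come at the transition state, 43% on average (under 40% early, over 60% late), the transition state is central; the per cent of the stretch says where it lies on the way, which is another measure.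

And how do C5-C1 and C1-O9 compare at that saddle point? At the transition state, C5-C1 is further along than C1-O9.

At what place on the stretch does each of the two bonds reach its midpoint? C5-C1 is half changed at 47% of the stretch of the path in which the bonds change, and C1-O9 is half changed at 65% of that stretch. On the sequence of these two bonds: the blind forecast that C5-C1 would change before C1-O9 along the path has the numbers leaning its way: they put C5-C1 ahead, though not by enough on every measure for a firm call.

Does the path break into parts? The forecast that the path would run in two stages does not hold: along the path the bonds change in one stage.

How high is the saddle point? It carries a barrier of 80.4 kcal/mol in electronic energy above the minimum at the reactant end of the path at ωB97M-V/def2-TZVP//B3LYP-D3(BJ)/def2-SVP in the gas phase. Next to it stands a barrier of 73.9 kcal/mol in electronic energy above the minimum at the reactant end of the path at B3LYP-D3(BJ)/def2-SVP in the gas phase. The blind forecast of 31.0 kcal/mol for the barrier in electronic energy above the minimum at the reactant end of the path at B3LYP-D3(BJ)/def2-SVP in the gas phase came out 42.9 kcal/mol too low.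

And what do C1-O9 and C5-C1 look like at the final point checked? At 74% of the stretch of the path in which the bonds change the electronic energy at B3LYP-D3(BJ)/def2-SVP in the gas phase is 65.0 kcal/mol above the minimum at the reactant end of the path, with C1-O9 at 1.78 Å (bond order 0.67), C5-C1 at 2.39 Å (0.15). The point at 74% of that stretch is not the path's end: its energy stands 52.3 kcal/mol above the minimum at the product end of the path. The calculation gives a reaction energy of 12.7 kcal/mol in electronic energy between the minima at the two ends of the path at B3LYP-D3(BJ)/def2-SVP in the gas phase.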